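`C[CH-:2]/[NH+:3]=[CH:4]\[CH3:7]`

Look at which bonds have to be made and broken. C2-H7 forms and C7-H7 breaks: that is the whole traffic of atoms in this step. You start from `C[CH-:2]/[NH+:3]=[CH:4]\[CH3:7]`, where C2 carries the negative formal charge and N3 the positive one, and where the methyl carbon C7 hangs on C4. You finish at `C[CH2:2][NH:3][CH:4]=[CH2:7]`, a molecule drawn with no formal charges at all. What else changes in the drawing? C4-C7 rises to a double bond, and the double bond drawn between N3 and C4 becomes a single one. So one hydrogen, H7, leaves the methyl group at one end of the chain and lands on the carbon at the other side of nitrogen.

Where do the structures come from? The saddle point and the minima on both sides of it were optimised at B3LYP-D3(BJ)/def2-SVP in the gas phase. The two other levels you will meet are single points on those same structures.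

Before any energy, you need the convention: what follows is electronic energy at B3LYP-D3(BJ)/def2-SVP in the gas phase wherever nothing else is named, with each barrier counted from the minimum at the reactant end of the path.

Now the questions. How much does the barrier of this hydrogen shift depend on the level that evaluates it? What happens when the dispersion correction is left out of the name, and what happens with another level altogether?

Take the shifts in that order. For the uncorrected level, in electronic energy in the gas phase, the change from B3LYP-D3(BJ)/def2-SVP to B3LYP/def2-SVP//B3LYP-D3(BJ)/def2-SVP moves the barrier, counted from the minimum at the reactant end of the path, by 0.7 kcal/mol, which counts as about the same. For the remaining level, in electronic energy in the gas phase, the change from B3LYP-D3(BJ)/def2-SVP to M06-2X/def2-TZVP//B3LYP-D3(BJ)/def2-SVP moves the barrier, counted from the minimum at the reactant end of the path, by 0.1 kcal/mol, which counts as about the same.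

And how high is the barrier itself at each of the three? Keeping the structures of the saddle point and of the minima on both sides as B3LYP-D3(BJ)/def2-SVP gave them, the barrier in electronic energy above the minimum at the reactant end of the path in the gas phase is 22.6 kcal/mol at B3LYP-D3(BJ)/def2-SVP, 23.2 kcal/mol at B3LYP/def2-SVP and 22.6 kcal/mol at M06-2X/def2-TZVP.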